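Which bonds have to be made and broken in `CC[C@@:2]1([Cl:5])[N:3]=[N:6]1>>CC[C:2][Cl:5].[N:3]#[N:6]`?

The two bonds that have to break are C2-N3 and C2-N6, and the one to be made is a third bond between N3 and N6, which are doubly joined on the left. The step drawn here, read from left to right, is a loss of dinitrogen from a diazirine to a carbene. Let us take the two sides in turn. On the left stands one molecule, `CC[C:2]1([Cl:5])[N:3]=[N:6]1`, with a three-membered ring of C2, N3 and N6. The ring carbon C2 carries the chlorine atom Cl5 and an ethyl group, and N3 and N6 bear no further substituent. On the right stand two separate molecules. One is the carbene `CC[C:2][Cl:5]`, in which C2 has two neighbours, Cl5 and the methylene carbon of the ethyl group. The other is dinitrogen, `[N:3]#[N:6]`, with N3 and N6 triply bonded to each other. Both sides are drawn uncharged.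

Only the level of the energy changes: the geometries are those of B3LYP-D3(BJ)/def2-SVP; reaction energies are differences between the separate, relaxed molecules of the two sides; electronic energies in the gas phase are used throughout. This step's reaction energy is 11.4 kcal/mol at M06-2X/def2-TZVP and 8.7 kcal/mol at ωB97M-V/def2-TZVP: a shift of -2.7 kcal/mol. Over 107 counted steps of this class, the median shift is -2.6 kcal/mol and eight of ten fall between -2.9 kcal/mol and -1.8 kcal/mol; among those counted, this step lies inside that span. As to a further step of the class, the class's rule gives its reaction energy at ωB97M-V/def2-TZVP as the one at M06-2X/def2-TZVP less 2.6 kcal/mol; the margin is 0.8 kcal/mol, that span's farthest reach from its median; what the margin covers is the shift's spread among the counted steps, not the error of either level. Worked on this step, 11.4 kcal/mol less 2.6 kcal/mol makes 8.8 kcal/mol; at ωB97M-V/def2-TZVP the calculation gives 8.7 kcal/mol; the difference, 0.1 kcal/mol, is inside the margin.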